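Here is the step, a fused pyrazole ketone meeting an iron pincer dihydride: `Cc1nn(-c2ccc(Cl)cc2Cl)c2c1[C:1](=[O:6])CC(C)(C)C2.[FeH2:5]<-1<-2(<-[P:7](C)(C)CC[NH:8]2CC[P]1(C)C)<-[C-]#[O+]>>Cc1nn(-c2ccc(Cl)cc2Cl)c2c1[C@@H:1]([O-:6])CC(C)(C)C2.[FeH+:5]<-1<-2(<-[C-]#[O+])<-[NH:8](CC[P]1(C)C)CC[P:7]2(C)C`. Start at the far end of the organic partner, on the phenyl ring with chlorines at its ortho and para positions. That ring hangs from a nitrogen of a five-membered pyrazole, and the neighbouring ring nitrogen leads round to a carbon bearing a methyl group. The pyrazole is fused to a six-membered ring, which holds a carbon with a pair of methyl groups and, bonded straight to the pyrazole, the carbonyl carbon C1 with its oxygen O6. From C1, cross the gap in the drawing to the iron. In the starting complex Fe5 holds carbon monoxide and an amine pincer with two dimethylphosphino arms. Two hydrogens also sit on the iron, H5a and H5b, and the pincer nitrogen N8 carries H8. What happens here is the shift of a hydride from a pincer complex of iron to a carbonyl group, as far as the ion pair. In the drawing C1-H5b forms, and Fe5-H5b breaks. The neural network potential OrbMol v2 supplied both energies and geometries. The drawing still leaves several things open. Do the ketone and the iron complex begin apart? The two molecules lie together as one complex at the start. What holds O6 once it carries the negative charge? The step ends at an ion pair, in which O6 is held by H8 on N8. Does H5b part from the metal entirely once it sits on C1? Though it is not drawn, at the end H5b is still held by Fe5 as well. Which spin state does the iron carry? The complex was taken as a singlet throughout. No bond lengths are given for the start and the end, as too few were checked. Now the geometry, beginning with the hydrogen in transit. C1-H5b measures 1.54 Å at the top, and at the top Fe5-H5b reads 1.68 Å. Next come the oxygen and the amine hydrogen. O6···H8 is 1.66 Å at the top, and at the top N8-H8 reads 1.04 Å. O6-C1 is 1.27 Å at the top. Last, the remaining bonds around the iron. At the top Fe5-H5a reads 1.53 Å, and at the top Fe5-N8 reads 2.06 Å. Fe5-P7 is 2.19 Å at the top. Now for the energies. OrbMol v2 approximates ωB97M-V/def2-TZVPD, and a small network taught at that level on like steps corrected its electronic energies. Electronic energies hold no zero-point energy, and a hydrogen moves in this step. Counting starts at the first minimum, with gas-phase electronic energy. The path crosses a saddle point 15.1 kcal/mol above the start. The barrier counts from one conformer and arrangement of the partners, and a lower one may exist. Counted from the start, the final form is 12.9 kcal/mol higher. That leaves a barrier of 2.2 kcal/mol for the way back. One barrier of the step, forward or back, is near the method's error. Just this step of the cycle was calculated.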